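`CC(C)(C)[S@:8](=[O:4])[S:1][CH2:6]c1cc(F)cc(F)c1>>CC(C)(C)[S:8][OH:4].Fc1cc(F)cc([CH:6]=[S:1])c1`

`CC(C)(C)[S@:8](=[O:4])[S:1][CH2:6]c1cccc(F)c1>>CC(C)(C)[S:8][OH:4].Fc1cccc([CH:6]=[S:1])c1`

The two reactions shown share their class: either one, taken from left to right as drawn, is a syn elimination of a thiosulfinate over five centres, giving a thiocarbonyl compound and a sulfenic acid.

Same in both reactions: the named atoms, and the tert-butyl group on S8. The left-hand side of each is one molecule, in which S8 holds the tert-butyl group, a double bond to O4 and a single bond to S1, and S1 is bonded to C6. C6 carries H6, a second hydrogen and a fluorinated phenyl ring. The right-hand side of each is two molecules. One is the sulfenic acid, with the tert-butyl group on S8 and the connection S8, O4, H6; it is the identical molecule in both reactions. The other is the thiocarbonyl compound, with S1 and the phenyl ring on C6.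

New on the right: H6-O4 forms. Gone from the left: H6-C6 breaks and S1-S8 breaks. C6-S1 rises to a double bond and S8-O4 drops to a single bond.

The one group that differs between the two reactions is the group on C6. In the 3,5-difluorophenyl member it is a 3,5-difluorophenyl ring, with fluorine on ring positions three and five, counted from the ring carbon bonded to C6. In the 3-fluorophenyl member it is a 3-fluorophenyl ring, with fluorine on position three and hydrogen on position five. On both sides this group sits directly on C6, an atom whose bonds change: on the left on the carbon bonded to S1 and H6, on the right on the carbon of the double bond to S1. The fluorine atoms stand further off, on the ring.

Reactants and products keep their gas-phase structures, and the solvent model is applied to these in a single-point calculation; reaction energies are ranked with their signs, the more negative being the lower, and not ranked at 1.0 kcal/mol or less apart; the level B3LYP-D3(BJ)/def2-SVP and electronic energy are common to the four reaction energies; for both members the reaction energy is taken between the separate, relaxed molecules of the two sides, right-hand side less left-hand side.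

In the gas phase the reaction energy of the 3,5-difluorophenyl member is 15.4 kcal/mol and that of the 3-fluorophenyl member 14.5 kcal/mol: a difference of 0.9 kcal/mol, too close to call.

In a conductor-like polarizable continuum model of acetonitrile, 13.4 kcal/mol is computed as the reaction energy of the 3,5-difluorophenyl member, 12.3 kcal/mol as that of the 3-fluorophenyl member: the 3-fluorophenyl member is lower in reaction energy by 1.1 kcal/mol.

Run the 3-fluorophenyl member's reaction forwards and the 3,5-difluorophenyl member's backwards, on paper: the energy of that exchange is the 3-fluorophenyl member's reaction energy less the 3,5-difluorophenyl member's.

From the gas phase to the conductor-like model of acetonitrile, -2.0 kcal/mol is the shift of the 3,5-difluorophenyl member's reaction energy and -2.2 kcal/mol that of the 3-fluorophenyl member's; the difference reads -0.9 kcal/mol in the gas phase and -1.1 kcal/mol in the conductor-like model of acetonitrile and so changes by 0.2 kcal/mol.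

In this class, where 82 pairs of 64 reactions are counted, a pair's difference changes by a median of 0.5 kcal/mol, against 2.2 kcal/mol for a reaction energy alone, both as sizes; in eight pairs out of ten the change is 1.1 kcal/mol or less; ranking is possible in the gas phase for 65 pairs: in the conductor-like model of acetonitrile the ranking comes out the same in 60, opposite in none, too close to call in 5; this pair is one of the pairs counted for the class.

For a pair of the class that was not counted, carry the difference in the gas phase over unchanged; eight times out of ten the difference in the conductor-like model of acetonitrile lies within 1.1 kcal/mol of that; of the 65 ranked pairs the ranking survives in 60; for a single reaction energy the median shift is 2.2 kcal/mol: at least twice a difference's 0.5 kcal/mol; what is measured is the change of medium, not the error of the continuum model.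

Carried over unchanged, this pair's difference would be off by 0.2 kcal/mol, within the 1.1 kcal/mol allowed; no ranking can be given in the gas phase; in the conductor-like model of acetonitrile the 3-fluorophenyl member is the lower.

How often such an estimate holds was counted on some computed cases of the class; for further cases it may hold less often.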